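We start at the reactant end of the path, before any bond has started to change. The reaction as drawn is `C[N:1]1[C:5](=[O:3])[C:8](=O)[C:4](Cl)=[C:6]1c1ccc([N+](=O)[O-])cc1>>C/[N:1]=[C:6](\c1ccc([N+](=O)[O-])cc1)[C:4](Cl)=[C:8]=O.[C-:5]#[O+:3]`.

The step drawn here, read from left to right, is a loss of carbon monoxide from a pyrrole-2,3-dione to an imidoylketene.

What is the reactant? It is a single molecule, `C[N:1]1[C:5](=[O:3])[C:8](=O)[C:4](Cl)=[C:6]1c1ccc([N+](=O)[O-])cc1`, and it contains one five-membered ring made of one nitrogen and four carbons. Walking round that ring gives N1, C5, C8, C4, C6 and back to N1. C5 and C8 are neighbouring carbonyl carbons: C5 carries O3 as its carbonyl oxygen, and C8 carries a carbonyl oxygen of its own. C4 and C6 share a carbon-carbon double bond inside the ring.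

What sits on the atoms that react? N1 bears a methyl group. C4 bears a chlorine atom. C6 bears a phenyl ring with a nitro group at the para position. C5 has three neighbours, N1, C8 and O3, and carries no further group. C8 stands between C5 and C4.

Which bonds break? There are two, N1-C5 and C5-C8, and they break in the same step. Both end on C5, so C5 leaves the ring with O3 still attached. No new bond joins atoms that were apart in the reactant.

What becomes of the other four ring atoms? They remain joined as an open chain running N1, C6, C4, C8. N1-C6 rises to a double bond. C4-C6 drops to a single bond. C8-C4 rises to a double bond. C8 keeps its oxygen, and the chain is now the imidoylketene `C/[N:1]=[C:6](/[C:4](Cl)=[C:8]=O)c1ccc([N+](=O)[O-])cc1`. The methyl group is still on N1, the nitrophenyl group on C6 and the chlorine atom on C4.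

And the fragment that departs? C5 and O3 go off as carbon monoxide, `[C-]#[O+]`. The two atoms stand in a double bond in the reactant and in a triple bond in this product. One molecule has become two.

How far a bond has come means the share that it has made of its change in Wiberg bond order between the path's two ends; energies are electronic, at B3LYP-D3(BJ)/def2-SVP, in the gas phase, counted from the minimum at the reactant end of the path. The barrier comes to 49.7 kcal/mol, the reaction energy to +41.8 kcal/mol. At the saddle point N1-C5 measures 2.17 Å (bond order 0.26) and C5-C8 measures 2.29 Å (bond order 0.22). At the saddle point the two breaking bonds have come 76% of their way on the mean; its class, 227 steps computed alike, has a median of 74%, with eight of ten from 71% to 77%: this step lies at the upper edge of that span, within a point of its end. Cut in two at their median reaction energy, +38.0 kcal/mol, these steps part so: the less uphill half has its saddle points at a median of 73%, the other half at 76%: in this class the bonds have come less far at the saddle points of the less uphill steps; this step is of the more uphill half. Three classes computed alike, in the order of their median reaction energies, each with that median and with the median of how far the bonds have come at its saddle points: a hydroboration of an alkyne by a free monomeric borane, boron and hydrogen adding to one side over four centres, 92 steps: -48.9 kcal/mol, 28%; a [2+2] cycloaddition of a ketene with a carbonyl compound to a beta-lactone, 379 steps: -30.4 kcal/mol, 34%; this step's class, 227 steps: +38.0 kcal/mol, 74%. Eight of ten or more of the steps of this step's class keep within 3 points of its median; allow for as much on a next step of the class; less far the less uphill that next step is. B3LYP-D3(BJ)/def2-SVP puts this step's reaction energy too high: on the same geometries ωB97M-V/def2-TZVP gives +32.9 kcal/mol. At ωB97M-V/def2-TZVP the median reaction energy for this step's class would be about +29 kcal/mol in place of +38.0 kcal/mol.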